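Here is the drawing: `[CH2:1]=[CH2:6].C[C:7](C)([CH:8]=O)[CH3:4]>>C[C:7](C)=[CH2:4].O=[CH:8][CH2:6][CH3:1]`. I begin at C7. It is a quaternary carbon. It carries two methyl groups that stay as they are, the aldehyde carbon C8, and C4, a third methyl carbon. H4 sits on C4. The partner is a plain alkene: C1 doubly bonded to C6, with only hydrogens on those two carbons.

Now I read off what changes. The C4-H4 bond breaks and the H4-C1 bond forms. C7-C8 breaks and C8-C6 forms. That makes two bonds broken and two formed. C7-C4 rises to a double bond. C6-C1 drops to a single bond. One hydrogen goes to one alkene carbon, and the aldehyde carbon goes to the other. I list the atoms involved: C1, C6, C8, C7, C4, H4. At the saddle point these reacting atoms form a ring of six atoms.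

I have three questions. How high does this saddle point stand above the two separated molecules? What does the dispersion term do to that barrier? And what number does each level give on these structures?

I need the convention now. The level is B3LYP-D3(BJ)/def2-SVP in the gas phase and the energies are given in electronic energy, unless something else is named; a barrier is counted from the separated molecules. The saddle point and the minima on both sides were optimised at B3LYP-D3(BJ)/def2-SVP. Every other level I take up is a single point on those geometries.

I start at the level of the geometry. The calculation finds a 57.5 kcal/mol barrier in electronic energy above the separated molecules at B3LYP-D3(BJ)/def2-SVP in the gas phase. For the two sides of the reaction I note a reaction energy in electronic energy between the separate, relaxed molecules of the two sides at B3LYP-D3(BJ)/def2-SVP in the gas phase that comes to -5.1 kcal/mol.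

Next I take the dispersion term away. On those geometries I now get a 63.4 kcal/mol barrier in electronic energy above the separated molecules at B3LYP/def2-SVP//B3LYP-D3(BJ)/def2-SVP in the gas phase. Beside it I write a reaction energy in electronic energy between the separate, relaxed molecules of the two sides at B3LYP/def2-SVP//B3LYP-D3(BJ)/def2-SVP in the gas phase that comes to -7.0 kcal/mol. That settles my second question: at B3LYP-D3(BJ)/def2-SVP, in electronic energy, the D3(BJ) dispersion term lowers the barrier, counted from the separated molecules, by 5.9 kcal/mol.

I move on to the next level. On those geometries it comes out as a 64.0 kcal/mol barrier in electronic energy above the separated molecules at M06-2X/def2-TZVP//B3LYP-D3(BJ)/def2-SVP in the gas phase. For the two sides I get a reaction energy in electronic energy between the separate, relaxed molecules of the two sides at M06-2X/def2-TZVP//B3LYP-D3(BJ)/def2-SVP in the gas phase that comes to -3.9 kcal/mol. I record the shift against the level of the geometry: going from B3LYP-D3(BJ)/def2-SVP to M06-2X/def2-TZVP//B3LYP-D3(BJ)/def2-SVP, in electronic energy in the gas phase, raises the barrier, counted from the separated molecules, by 6.4 kcal/mol.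

One level remains. On the same geometries, the saddle point carries a 65.5 kcal/mol barrier in electronic energy above the separated molecules at ωB97M-V/def2-TZVP//B3LYP-D3(BJ)/def2-SVP in the gas phase. The two sides now show a reaction energy in electronic energy between the separate, relaxed molecules of the two sides at ωB97M-V/def2-TZVP//B3LYP-D3(BJ)/def2-SVP in the gas phase that comes to -3.6 kcal/mol. I close with its shift: going from B3LYP-D3(BJ)/def2-SVP to ωB97M-V/def2-TZVP//B3LYP-D3(BJ)/def2-SVP, in electronic energy in the gas phase, raises the barrier, counted from the separated molecules, by 8.0 kcal/mol.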